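`[H]/N=[CH:1]\C.C=[CH:5][N:6](N)N`

Read off the drawing, C1 of `[H]/N=[CH:1]\C` bears a methyl group and the hydrogen H1 and is double-bonded to a nitrogen that carries one hydrogen, while in `C=[CH:5][N:6](N)N` C5 bears one hydrogen and a double bond to a methylene end and is singly bonded to N6, a nitrogen with two amino groups: `[H]/N=[CH:1]\C.C=[CH:5][N:6](N)N>>[H]/N=[C:1](\C)[N:6](N)N.C=[CH2:5]`. A carbon-hydrogen bond forms, a carbon-nitrogen bond forms, a carbon-hydrogen bond breaks and a carbon-nitrogen bond breaks: this step and the other members of its class, steps that start from two molecules, taken from a public data set and computed anew, share this pattern of bonds. The class takes in which changing bonds share an atom and leaves out all else in a structure; in size the members go up to 9 non-hydrogen atoms. One molecule is the imine of acetaldehyde, with C1 as its reacting carbon; the other is a vinyl group on N6, the middle atom of a chain of three nitrogens. Two bonds break: C1-H1 at the imine carbon, and N6-C5 between the chain and the vinyl group. Two bonds form: H1-C5 places the hydrogen on the inner vinyl carbon, and C1-N6 joins the imine carbon to the chain. At the saddle point the reacting atoms C1, H1, C5 and N6 make up a ring of four atoms. In `[H]/N=[C:1](\C)[N:6](N)N`, C1 now bears N6 with its two amino groups in place of H1, and `C=[CH2:5]` is ethylene, with C5 now bearing two hydrogens and double-bonded to the methylene carbon. On geometries from B3LYP-D3(BJ)/def2-SVP throughout: electronic energies in the gas phase, with barriers from the separated molecules. This step's barrier is 68.2 kcal/mol at B3LYP-D3(BJ)/def2-SVP and 74.2 kcal/mol at ωB97M-V/def2-TZVP: it moves by +6.0 kcal/mol. That move has a median of +6.6 kcal/mol in its class (60 steps computed alike) and runs from +4.9 kcal/mol to +11.8 kcal/mol in eight of ten: this step lies inside that span. Add the class's median to a barrier at B3LYP-D3(BJ)/def2-SVP: in eight of ten or more of these steps the sum lay within 5.2 kcal/mol of the barrier at ωB97M-V/def2-TZVP; on a next step of the class allow for as much. Left as it stands, this step's 68.2 kcal/mol at B3LYP-D3(BJ)/def2-SVP lies 6.0 kcal/mol from its barrier at ωB97M-V/def2-TZVP; the class's median added gives a sum of 74.8 kcal/mol, 0.6 kcal/mol away: within the allowance. This step is itself among the 60 steps counted.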